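Look at the two structures side by side, `CC(C)(C)[C:5]([S:1][CH2:7][CH:4]=[CH2:6])=[CH2:8]` and `O=C(C(F)(F)F)[C:5]([S:1][CH2:7][CH:4]=[CH2:6])=[CH2:8]`. What do they share? S1 is joined to C5 and to C7, C7 to C4, C4 by a double bond to C6, and C5 by a double bond to C8. What do they not share? The group on C5: tert-butyl in one member, trifluoroacetyl in the other.

Now read the reaction off `CC(C)(C)[C:5]([S:1][CH2:7][CH:4]=[CH2:6])=[CH2:8]>>CC(C)(C)[C:5](=[S:1])[CH2:8][CH2:6][CH:4]=[CH2:7]`. C8-C6 forms, S1-C7 breaks, C5-S1 rises to a double bond, C7-C4 rises to a double bond, and C8-C5 and C4-C6 each drop to a single bond. Around the ring of the transition state you count six atoms: S1, C5, C8, C6, C4 and C7. Where does the varied group sit, then? Directly on C5, a reacting atom that holds both C5-S1 and C8-C5.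

Two questions open up. What does the swap do to the barrier? And what does it do at the transition state, to the bond that forms and to the bond that breaks?

One convention before any energy: barriers are counted from the reactant at its lowest located minimum; unless something else is named they are given in electronic energy, in the gas phase, at ωB97M-V/def2-TZVP//B3LYP-D3(BJ)/def2-SVP. In the calculation, from the tert-butyl member to the trifluoroacetyl member the barrier in electronic energy above the reactant at its lowest located minimum at ωB97M-V/def2-TZVP//B3LYP-D3(BJ)/def2-SVP in the gas phase goes down by 4.8 kcal/mol, from 25.9 kcal/mol to 21.1 kcal/mol.

Now go to the saddle points. Take the new bond at C8, the atom next to C5. How long is C8-C6 in each member? In the computed structures, C8-C6 at the transition state of the tert-butyl member, 2.15 Å, is longer than that bond at the transition state of the trifluoroacetyl member, 2.00 Å. Then cross to the other side of C5. How long is S1-C7? In those same structures, S1-C7 at the transition state of the tert-butyl member, 2.37 Å, is longer than that bond at the transition state of the trifluoroacetyl member, 2.16 Å.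

Turn to the charges, and keep in mind that by bond order is meant the Wiberg bond order in the IAO basis, by charge the IAO charge, at B3LYP-D3(BJ)/def2-SVP. What sits on S1, the atom bonded to C5? Here the charge on S1 at the transition state of the tert-butyl member, -0.07 e, is more negative than that at the transition state of the trifluoroacetyl member, 0.06 e. And on C8, its other neighbour in the ring? There the charge on C8 at the transition state of the trifluoroacetyl member, -0.20 e, is more positive than that at the transition state of the tert-butyl member, -0.26 e. Now the far side of the ring, at C7: the charge on C7 at the transition state of the tert-butyl member, -0.25 e, is more positive than that at the transition state of the trifluoroacetyl member, -0.28 e. At C6, the charge on C6 at the transition state of the tert-butyl member, -0.23 e, and that at the transition state of the trifluoroacetyl member, -0.25 e, are about the same.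

Where do the saddle points stand on the path? The calculation places them this way: the transition state is central in both members. And where does each step end? For the two products, the reaction energy in electronic energy between the separate, relaxed molecules of the two sides at ωB97M-V/def2-TZVP//B3LYP-D3(BJ)/def2-SVP in the gas phase for the tert-butyl member, -4.3 kcal/mol, is lower than that for the trifluoroacetyl member, 0.1 kcal/mol.

Does the barrier go along with the C8-C6 distance at the transition state?

In this pair the lower barrier in electronic energy above the reactant at its lowest located minimum at ωB97M-V/def2-TZVP//B3LYP-D3(BJ)/def2-SVP in the gas phase goes with the shorter C8-C6 distance at the transition state.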